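`[BH3-:7][NH3+:9].CC(C)(F)[CH:2]=[O:6]>>[BH2:7][NH2:9].CC(C)(F)[CH2:2][OH:6]`

`[BH3-:7][NH3+:9].CC(C)(c1ccco1)[CH:2]=[O:6]>>[BH2:7][NH2:9].CC(C)(c1ccco1)[CH2:2][OH:6]`

One class holds both reactions shown: taken from left to right as drawn, either one is a transfer of two hydrogens from an amine borane to a carbonyl group.

The fluoro member and the 2-furyl member differ in one group: the fluorine atom of the fluoro member is replaced in the 2-furyl member by a furan ring, a five-membered ring with one oxygen atom, bonded through the ring carbon next to that oxygen. The left-hand side of each reaction holds the amine borane, with H9 on N9, H7 on B7 and a formal charge on each of these two heavy atoms, and an aldehyde with C2 as its carbonyl carbon and O6 as its carbonyl oxygen. The right-hand side holds the uncharged molecule of B7 and N9 and a primary alcohol. In both members, H9-O6 and H7-C2 are new on the right-hand side, while H9-N9 and B7-H7 are gone. C2-O6 drops to a single bond. The changed group stands on no atom whose bonds change. On each side it is bonded to the carbon next to C2, which places it two bonds from C2 and three from O6, in the molecule that does not contain B7 and N9.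

Lower means more negative or less positive, and a lower member is named only where the two differ by more than 1.0 kcal/mol; right-hand side less left-hand side, taken between the separate, relaxed molecules of the two sides: that is either member's reaction energy; the level B3LYP-D3(BJ)/def2-SVP and electronic energy are common to the four reaction energies; the same structures, those optimised in the gas phase, are used in both media.

In the gas phase the reaction energy of the fluoro member is -26.2 kcal/mol and that of the 2-furyl member -23.9 kcal/mol; the difference comes to 2.3 kcal/mol, and the lower value belongs to the fluoro member.

The fluoro member has a reaction energy of -20.3 kcal/mol in a conductor-like polarizable continuum model of toluene, the 2-furyl member one of -17.6 kcal/mol: the fluoro member is lower in reaction energy by 2.7 kcal/mol.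

Run the 2-furyl member's reaction forwards and the fluoro member's backwards, on paper: the energy of that exchange is the 2-furyl member's reaction energy less the fluoro member's.

The fluoro member's reaction energy shifts by +5.9 kcal/mol between the gas phase and the conductor-like model of toluene; the 2-furyl member's shifts by +6.3 kcal/mol; the difference between the two changes by 0.4 kcal/mol, from +2.3 kcal/mol to +2.7 kcal/mol.

From 249 reactions of this class 271 pairs were formed and counted: a reaction energy shifts by 5.8 kcal/mol in the median, a difference by 0.4 kcal/mol (sizes only); eight in ten differences change by 0.7 kcal/mol at most; ranking is possible in the gas phase for 198 pairs: in the conductor-like model of toluene the ranking comes out the same in 190, opposite in none, too close to call in 8; that count includes this pair.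

If the pair is a new one of this class, the difference in the gas phase serves as the estimate in the conductor-like model of toluene, to within 0.7 kcal/mol eight times out of ten; the ranking is kept in 190 of 198 ranked pairs; for a single reaction energy the median shift is 5.8 kcal/mol, two times the difference's 0.4 kcal/mol or more; the 0.7 kcal/mol reflects how the differences scatter, not how accurate the continuum model is.

Carried over unchanged, this pair's difference would be off by 0.4 kcal/mol, within the 0.7 kcal/mol allowed; in the gas phase as in the conductor-like model of toluene, the lower reaction energy belongs to the fluoro member.

How often such an estimate holds was counted on some computed cases of the class; for further cases it may hold less often.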